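Notes on what sits at the reacting atoms, read straight off the drawing: `N#C/[CH:7]=[CH:4]/[CH:2]=[CH2:1].C[C:3](c1ncco1)=[S:5]>>C[C@:3]1(c2ncco2)[C@@H:7](C#N)[CH:4]=[CH:2][CH2:1][S:5]1`. As drawn, from left to right, this step is a hetero-Diels-Alder reaction of a diene with a thiocarbonyl compound. The diene is an open chain with two reacting ends. One end, C1, is a methylene double-bonded to C2, and C2 has a single bond to C4. The other end, C7, is double-bonded to C4 and carries one hydrogen and a cyano group. The thiocarbonyl compound has its reacting pair in C3 and S5, joined by a double bond. C3 has no hydrogen: it holds a methyl group and an oxazole ring, attached through the ring carbon between nitrogen and oxygen. Two bonds form: C7-C3 and C1-S5. C3-S5 drops to a single bond, and so do C7-C4 and C2-C1, while C4-C2 rises to a double bond. New in the product is a six-membered ring of five carbons and S5. C3 now bears the methyl group, the oxazole ring, S5 and C7. C7 now bears C3 along with its cyano group and hydrogen, and C1 is a methylene bound to S5. C3 and C7 are both stereocentres as drawn. In this class two molecules meet at the saddle point; its barriers here are measured from the separated molecules, at B3LYP-D3(BJ)/def2-SVP, on that level's own geometries and harmonic frequencies, each gas ideal at 1 atm, 298.15 K. This step's numbers are for its endo transition state, which lies above the exo one. To the electronic barrier are added the changes in zero-point energy and thermal enthalpy and the entropy term, which is minus the temperature times the change in entropy. This step has an electronic barrier of 5.1 kcal/mol; in free energy it stands at 19.7 kcal/mol: a correction of +14.6 kcal/mol. Two molecules become one unit at the saddle point, so free motion turns into vibration: the entropy term alone comes to +14.0 kcal/mol. The corrections of 148 counted steps of the class have a median of +14.7 kcal/mol; four fifths lie from +13.8 kcal/mol to +15.8 kcal/mol; the step told here lies inside that range. With only the electronic barrier of a further step in hand: add 14.7 kcal/mol, keep 1.1 kcal/mol as margin; at least four of five counted steps lay inside. On this step the rule predicts 19.8 kcal/mol, the calculation finds 19.7 kcal/mol, 0.1 kcal/mol away, inside the margin. With the geometries unchanged, a better level, ωB97M-V/def2-TZVP, gives this step an electronic barrier of 12.1 kcal/mol.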